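Let me look at the step as drawn: `[CH:5]#[N+:7][S-:6].CC(=O)c1ccc([C:4]#[CH:1])cc1>>CC(=O)c1ccc(-[c:4]2[cH:5][n:7][s:6][cH:1]2)cc1`.

The forecaster thought of a linear dipole meeting a triple bond. It reasoned that C5 and S6 would add across that triple bond in one transition state. The forecaster reasoned that the dipole would be high in energy and polarizable. It thought the sulfur end would act as the nucleophilic end, and it thought the alkyne would act as the acceptor. The forecaster argued that the charge transfer should be well matched, which should ease the barrier. The forecaster judged that the acetyl group should help further. It expected the aryl group on C4 to offset some of that at the C5-C4 contact. The forecaster reasoned its way to one figure for the barrier above the complex. The forecaster thought that both forming bonds would be stretched at the saddle point. It expected S6-C1 to be the longer contact and C5-C4 the shorter, because sulfur was large. It reasoned that both bonds would still be short of their final lengths, and that the triple bonds would hardly be bent. The forecaster concluded that the transition state would be early.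

Now I turn to the calculation. I take one thing at a time.

The step drawn here, read from left to right, is a 1,3-dipolar cycloaddition of a nitrile sulfide to an alkyne.

Partner A is `[CH:5]#[N+:7][S-:6]`, which bears C5, S6 and N7, and partner B is `[CH:1]#[C:4]c1ccc(C(C)=O)cc1`, which bears C1 and C4.

I read the drawing. C5 is triply bonded to N7. N7 carries the plus charge and S6 the minus charge. C4 is triply bonded to C1. C4 carries the aryl ring, and C1 carries a hydrogen. Two bonds must form, C5-C4 and S6-C1. The product ring has five atoms.

I begin with the carbon-carbon contact. The optimised structure has C5-C4 at 2.29 Å at the transition state. The forecast of 2.30 Å for C5-C4 was 0.01 Å too long, which counts as a hit.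

Now the sulfur contact. The same structure has S6-C1 at 2.69 Å. The forecast of 2.40 Å for S6-C1 was 0.29 Å too short.

Next I look at the finished ring, with C5-C4 at 1.44 Å at the product end of the path and S6-C1 at 1.72 Å.

Lengths are done. I switch to the electrons. The charges are IAO charges and the bond orders are of Wiberg's kind, in the IAO basis, at B3LYP-D3(BJ)/def2-SVP.

The new contacts show a bond order of 0.23 for C5-C4 at the transition state and a bond order of 0.26 for S6-C1. The old multiple bonds stand at a bond order of 2.27 for C5-N7 and a bond order of 2.56 for C4-C1.

I want this as progress. C5-C4 has made 18% of its change in bond order, and S6-C1 has made 21% of its change in bond order. The two forming bonds have made 20% of their change in bond order on average. Along the path the bonds change in one stage. The blind forecast that the transition state would be early holds: the transition state is early.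

I put two charges of S6 side by side: S6 with a charge of -0.09 e at the reactant end of the path and S6 with a charge of 0.06 e at the transition state. I do the same for C1: C1 with a charge of -0.18 e at the reactant end of the path and C1 with a charge of -0.19 e at the transition state.

Now I need energies. What follows is electronic energy at ωB97M-V/def2-TZVP on geometries from B3LYP-D3(BJ)/def2-SVP in the gas phase wherever nothing else is named, with each barrier counted from the complex of the two partners.

I start with the orbitals of the two partners. The gap from the HOMO of partner A to the LUMO of partner B at B3LYP-D3(BJ)/def2-SVP, 4.1 eV, is smaller than the gap from the HOMO of partner B to the LUMO of partner A at B3LYP-D3(BJ)/def2-SVP, 6.2 eV.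

What does the saddle point cost each partner? The electronic distortion energy of partner B at B3LYP-D3(BJ)/def2-SVP in the gas phase, 7.2 kcal/mol, is smaller than that of partner A, 12.9 kcal/mol. Their contact comes with an electronic interaction energy of -13.4 kcal/mol between the two distorted partners at the transition state at B3LYP-D3(BJ)/def2-SVP in the gas phase.

I check the medium next. Going from the gas phase to the SMD (solvation model based on density) continuum model of toluene at B3LYP-D3(BJ)/def2-SVP, in electronic energy, raises the barrier, counted from the separated molecules, by 1.9 kcal/mol. Going from the gas phase to the SMD (solvation model based on density) continuum model of acetonitrile at B3LYP-D3(BJ)/def2-SVP, in electronic energy, raises the barrier, counted from the separated molecules, by 3.0 kcal/mol.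

I look down the whole path. The step comes with a reaction energy of -85.1 kcal/mol in electronic energy between the minima at the two ends of the path at ωB97M-V/def2-TZVP//B3LYP-D3(BJ)/def2-SVP in the gas phase.

One height is left, the climb from the complex. Keeping the structures of the saddle point and of the minima on both sides as B3LYP-D3(BJ)/def2-SVP gave them, the barrier in electronic energy above the complex of the two partners in the gas phase is 11.8 kcal/mol at B3LYP-D3(BJ)/def2-SVP, 14.9 kcal/mol at M06-2X/6-31G(d), 10.5 kcal/mol at PBE0-D3(BJ)/def2-SVP, 14.7 kcal/mol at ωB97X-D/def2-SVP and 14.1 kcal/mol at ωB97M-V/def2-TZVP. The blind forecast of 10.0 kcal/mol for the barrier in electronic energy above the complex of the two partners at ωB97M-V/def2-TZVP//B3LYP-D3(BJ)/def2-SVP in the gas phase was 4.1 kcal/mol too low.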